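A: Here is the step as drawn: `C[BH-:5](C)[N+:4](c1cc(F)cc(F)c1)=[CH2:9]>>C[B:5](C)[N:4](c1cc(F)cc(F)c1)[CH3:9]`. On the left, B5 carries two methyl groups and H5. N4 carries the ring with its two fluorines, and C9 is a methylene end joined to N4 by a double bond. B5 bears a formal negative charge, N4 a formal positive one.

B: And on the right?

A: The methyl groups stay on B5 and the ring stays on N4. The former H5 is now bonded to C9, which has become a methyl group, and the formal charges are gone. H5-C9 forms, B5-H5 breaks, and C9-N4 drops to a single bond.

B: What class of step is that?

A: The step drawn here, read from left to right, is a hydride shift from boron to carbon in the Lewis adduct of a borane and an imine. The step starts from the Lewis adduct of the borane and the imine, and the B-N bond stays; this calculation treats that adduct alone, in the gas phase.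

B: Where was the geometry found?

A: The saddle point and the minima on both sides were optimised at B3LYP-D3(BJ)/def2-SVP. Every other level is a single point on those geometries.

B: Then the questions are plain. How high is the barrier at that level, what does each other level give for this saddle point, and how far does each lie from that first number?

A: The convention comes first: unless something else is named, an energy here is an electronic energy at B3LYP-D3(BJ)/def2-SVP in the gas phase, and a barrier is counted from the reactant at its lowest located minimum. For this saddle point the calculation gives a 24.0 kcal/mol barrier in electronic energy above the reactant at its lowest located minimum at B3LYP-D3(BJ)/def2-SVP in the gas phase.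

B: And B3LYP-D3(BJ)/def2-TZVP?

A: That single point yields a 24.1 kcal/mol barrier in electronic energy above the reactant at its lowest located minimum at B3LYP-D3(BJ)/def2-TZVP//B3LYP-D3(BJ)/def2-SVP in the gas phase.

B: PBE0-D3(BJ)/def2-SVP?

A: There the step has a 23.1 kcal/mol barrier in electronic energy above the reactant at its lowest located minimum at PBE0-D3(BJ)/def2-SVP//B3LYP-D3(BJ)/def2-SVP in the gas phase.

B: ωB97X-D/def2-SVP?

A: Next comes a 24.6 kcal/mol barrier in electronic energy above the reactant at its lowest located minimum at ωB97X-D/def2-SVP//B3LYP-D3(BJ)/def2-SVP in the gas phase.

B: And M06-2X/6-31G(d), then M06-2X/6-311+G(d,p)?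

A: The first of these gives a 25.0 kcal/mol barrier in electronic energy above the reactant at its lowest located minimum at M06-2X/6-31G(d)//B3LYP-D3(BJ)/def2-SVP in the gas phase. The second gives a 24.5 kcal/mol barrier in electronic energy above the reactant at its lowest located minimum at M06-2X/6-311+G(d,p)//B3LYP-D3(BJ)/def2-SVP in the gas phase.

B: What about the energy between the two sides of the step?

A: The calculation puts it as a -38.8 kcal/mol reaction energy in electronic energy between the separate, relaxed molecules of the two sides at B3LYP-D3(BJ)/def2-SVP in the gas phase. The single points in the same order give a -37.5 kcal/mol reaction energy in electronic energy between the separate, relaxed molecules of the two sides at B3LYP-D3(BJ)/def2-TZVP//B3LYP-D3(BJ)/def2-SVP in the gas phase and a -40.5 kcal/mol reaction energy in electronic energy between the separate, relaxed molecules of the two sides at PBE0-D3(BJ)/def2-SVP//B3LYP-D3(BJ)/def2-SVP in the gas phase. Then come a -41.8 kcal/mol reaction energy in electronic energy between the separate, relaxed molecules of the two sides at ωB97X-D/def2-SVP//B3LYP-D3(BJ)/def2-SVP in the gas phase and a -39.6 kcal/mol reaction energy in electronic energy between the separate, relaxed molecules of the two sides at M06-2X/6-31G(d)//B3LYP-D3(BJ)/def2-SVP in the gas phase. The list closes with a -40.3 kcal/mol reaction energy in electronic energy between the separate, relaxed molecules of the two sides at M06-2X/6-311+G(d,p)//B3LYP-D3(BJ)/def2-SVP in the gas phase.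

B: Back to the barrier. How far does each single point lie from the value at the geometry's own level?

A: Going from B3LYP-D3(BJ)/def2-SVP to B3LYP-D3(BJ)/def2-TZVP//B3LYP-D3(BJ)/def2-SVP, in electronic energy in the gas phase, moves the barrier, counted from the reactant at its lowest located minimum, by 0.1 kcal/mol, which counts as about the same. Going from B3LYP-D3(BJ)/def2-SVP to PBE0-D3(BJ)/def2-SVP//B3LYP-D3(BJ)/def2-SVP, in electronic energy in the gas phase, moves the barrier, counted from the reactant at its lowest located minimum, by 0.9 kcal/mol, which counts as about the same.

B: And ωB97X-D/def2-SVP, then M06-2X/6-311+G(d,p)?

A: Going from B3LYP-D3(BJ)/def2-SVP to ωB97X-D/def2-SVP//B3LYP-D3(BJ)/def2-SVP, in electronic energy in the gas phase, moves the barrier, counted from the reactant at its lowest located minimum, by 0.6 kcal/mol, which counts as about the same. Going from B3LYP-D3(BJ)/def2-SVP to M06-2X/6-311+G(d,p)//B3LYP-D3(BJ)/def2-SVP, in electronic energy in the gas phase, moves the barrier, counted from the reactant at its lowest located minimum, by 0.5 kcal/mol, which counts as about the same.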